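Student: How does this five-membered ring turn into an aziridine that carries an isocyanate, and how high is the climb?

Start with what the drawing shows. The reactant `C[C:2]1=[N:3][C:5](=O)[N:6](C)C1` is a five-membered ring. C2 carries a methyl group, is doubly bonded to N3 and is joined to the ring methylene. N3 is singly bonded to C5, the carbonyl carbon, and C5 is bonded to N6. N6 bears its own methyl group and is joined to the same methylene, which closes the ring. In the product `C[C:2]1([N:3]=[C:5]=O)C[N:6]1C`, N6, the methylene and C2 make a three-membered ring, and N3, C5 and the oxygen hang from C2 as an isocyanate group. To get there, N6-C2 forms and N6-C5 breaks. C2-N3 drops to a single bond, and C5-N3 rises to a double bond. The four reacting atoms C2, N3, C5 and N6 form a ring of four atoms at the transition state.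

What would one expect from the structures alone? The forecaster reasoned that the lone pair on N6 would have to leave its conjugation with the carbonyl group and swing across the ring toward C2. It expected the new bond to C2 to develop first, as an addition of that lone pair, and expected the bond from N6 to C5 to give way only afterwards. The forecaster thought that two such staggered events should make the path look two-staged. It judged the small-ring product to be costly, so it expected a transition state close to the product, a late one. The forecaster concluded that the barrier should be very high.

Now follow the path itself, beginning with two conventions. For the energies, unless something else is named, an energy here is an electronic energy at B3LYP-D3(BJ)/def2-SVP in the gas phase, and a barrier is counted from the minimum at the reactant end of the path. For the bonds, bond orders are Wiberg bond orders in the IAO basis.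

Look at the distance from N6 to each of its two carbon partners near the start of the stretch: 3% into the stretch of the path in which the bonds change, the electronic energy at B3LYP-D3(BJ)/def2-SVP in the gas phase stands at 51.4 kcal/mol above the minimum at the reactant end of the path; N6-C2 is 2.09 Å long (bond order 0.04), N6-C5 is 1.43 Å long (1.01).

The next place to look is the top of the profile, with the eye on the same two bonds. There, 41% into that stretch the energy stands at 67.3 kcal/mol; N6-C2 is 1.74 Å long (bond order 0.56), N6-C5 is 1.62 Å long (0.69). As for where the top sits, the transition state lies at 41% of the stretch of the path in which the bonds change. On the position of the transition state: the blind forecast that the transition state would be late does not hold: judged by how far the bond changes have come, the transition state is central.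

Do the two bonds at N6 change one after the other? According to the calculation, N6-C2 reaches half of its change at 37% of the stretch of the path in which the bonds change, and N6-C5 reaches half of its change at 54% of that stretch. On the sequence: the blind forecast that N6-C2 would change before N6-C5 along the path has the numbers leaning for it: they put N6-C2 ahead, though not by enough on every measure for a firm call. On the shape of the path: the forecast that the path would run in two stages does not hold: the path runs in one stage.

That leaves the height. The calculation gives a 67.3 kcal/mol barrier in electronic energy above the minimum at the reactant end of the path at B3LYP-D3(BJ)/def2-SVP in the gas phase. On the same geometries the second method gives a 65.8 kcal/mol barrier in electronic energy above the minimum at the reactant end of the path at ωB97M-V/def2-TZVP//B3LYP-D3(BJ)/def2-SVP in the gas phase. On the height: the blind forecast of 50.0 kcal/mol for the barrier in electronic energy above the minimum at the reactant end of the path at B3LYP-D3(BJ)/def2-SVP in the gas phase lies 17.3 kcal/mol under the calculated value.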